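`C#[C:1][O:2]C.C[C:4](N)=[O:6]`

Two bonds have to be made, O2-C4 and C1-O6, and one bond, O2-C1, has to be broken. In `C#[C:1][O:2]C` the atom C1 is the alkyne carbon that carries the methoxy oxygen O2. In `C[C:4](N)=[O:6]` the atom C4 is the carbonyl carbon, bonded to a methyl group, an amino group and the oxygen O6. In the product `C#[C:1][O:6][C@@:4](C)(N)[O:2]C` the methoxy group stands on C4, the ethynyl group stands on O6, and C4-O6 drops to a single bond. C4 then holds four different groups and is a stereocentre as drawn. At the saddle point the reacting atoms C1, O2, C4 and O6 form a ring of four atoms. The saddle point and the minima on both sides of it were optimised at B3LYP-D3(BJ)/def2-SVP in the gas phase; every other level treated below is a single point on those geometries.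

What remains open is a matter of numbers. How high is the barrier of this exchange at the geometry's own level? What do the other three levels give for it? By how much does each of them differ from the first?

On the convention used throughout, energies are given in electronic energy at B3LYP-D3(BJ)/def2-SVP in the gas phase, unless something else is named, and a barrier is counted from the separated molecules. For the barrier itself, on the geometries optimised at B3LYP-D3(BJ)/def2-SVP, the saddle point's and those of the minima on both sides, the barrier in electronic energy above the separated molecules in the gas phase comes to 54.4 kcal/mol at B3LYP-D3(BJ)/def2-SVP, 59.7 kcal/mol at B3LYP/def2-SVP, 58.6 kcal/mol at M06-2X/def2-TZVP and 56.0 kcal/mol at ωB97M-V/def2-TZVP.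

These four values concern this one saddle point, and nothing in them decides between the levels. The differences are taken against the level of the geometries, in the order of the level names. To begin with the same functional name and basis set, set against B3LYP-D3(BJ)/def2-SVP, B3LYP/def2-SVP//B3LYP-D3(BJ)/def2-SVP raises the barrier, counted from the separated molecules, by 5.3 kcal/mol, both in electronic energy in the gas phase. Next, set against B3LYP-D3(BJ)/def2-SVP, M06-2X/def2-TZVP//B3LYP-D3(BJ)/def2-SVP raises the barrier, counted from the separated molecules, by 4.2 kcal/mol, both in electronic energy in the gas phase. Finally, set against B3LYP-D3(BJ)/def2-SVP, ωB97M-V/def2-TZVP//B3LYP-D3(BJ)/def2-SVP raises the barrier, counted from the separated molecules, by 1.6 kcal/mol, both in electronic energy in the gas phase.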